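When you join these two molecules into one ring, which of the two new bonds starts to change first? Here is the step as drawn: `c1csc([C:9]#[N+:2][O-:7])c1.CO[C:3]#[CH:4]>>CO[c:3]1[o:7][n:2][c:9](-c2cccs2)[cH:4]1`. The step drawn here, read from left to right, is a 1,3-dipolar cycloaddition of a nitrile oxide to an alkyne. Partner A is `[O-:7][N+:2]#[C:9]c1cccs1`, which bears N2, O7 and C9, and partner B is `[CH:4]#[C:3]OC`, which bears C3 and C4.

Look at the atoms. C9 carries the thiophene ring, C3 the methoxy group and C4 a hydrogen. Two bonds have to form, C9-C4 and O7-C3, and no bond has to break outright. The product has a ring of five atoms. C9-N2 and C4-C3 are drawn as triple bonds in the reactants, and both stay in that ring.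

Now go to the saddle point: how long are the new bonds there? You find C9-C4 at 2.18 Å and O7-C3 at 2.60 Å at the transition state. Compare C9-C4 at 1.43 Å at the product end of the path and O7-C3 at 1.34 Å.

How far has each bond come? To put that in numbers, by bond order is meant the Wiberg bond order in the IAO basis, by charge the IAO charge, at B3LYP-D3(BJ)/def2-SVP. You read a C9-C4 bond order of 0.27 at the transition state and an O7-C3 bond order of 0.13. In the old triple bonds you see a C9-N2 bond order of 2.06 and a C4-C3 bond order of 2.48. And which moves first? Along the path C9-C4 changes before O7-C3. In what manner does the whole change run? Along the path the bonds change in one stage. Where on the path are you? The saddle point is early.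

Which partner hands over electrons? Partner B has given up 0.08 e of charge at the transition state, and the gap from the HOMO of partner B to the LUMO of partner A at B3LYP-D3(BJ)/def2-SVP, 4.9 eV, is smaller than the gap from the HOMO of partner A to the LUMO of partner B at B3LYP-D3(BJ)/def2-SVP, 7.7 eV.

How high is the climb? Unless something else is named, barriers are counted from the separated molecules and given in electronic energy with zero-point energy, in the gas phase, at ωB97M-V/def2-TZVP//B3LYP-D3(BJ)/def2-SVP. The step needs a barrier of 13.2 kcal/mol above the separated molecules, in electronic energy with zero-point energy at ωB97M-V/def2-TZVP//B3LYP-D3(BJ)/def2-SVP in the gas phase. What does it cost to bend each partner into shape? The electronic distortion energy of partner A at B3LYP-D3(BJ)/def2-SVP in the gas phase, 16.2 kcal/mol, is larger than that of partner B, 5.5 kcal/mol. And where does the step end? The calculation arrives at a reaction energy of -90.9 kcal/mol between the separate, relaxed molecules of the two sides, in electronic energy with zero-point energy at ωB97M-V/def2-TZVP//B3LYP-D3(BJ)/def2-SVP in the gas phase.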